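Question: for the addition of `C[C:5]#[N+:4][O-:7]` to `C/[CH:1]=[CH:3]/C=O`, giving `CC1=NO[C@@H](C=O)[C@@H]1C`, how high is the barrier, how long are the two new bonds at the saddle point, and where along the path does that saddle point lie?

On seeing the structures, the forecaster thought of a cycloaddition in which a linear three-atom unit adds across the alkene of the enal to close a five-membered ring. The drawn structures say what must happen. C5-C1 forms and O7-C3 forms. C5-N4 drops to a double bond, and C1-C3 drops to a single bond. C3 carries the aldehyde group and C1 carries a methyl group.

The forecaster reasoned that C1 would be the electrophilic end of the alkene, since the aldehyde group stands on the neighbouring C3. It mistook C5 for the nucleophilic end of the other molecule, though in a nitrile oxide that end is the oxygen. The carbon-carbon bond was therefore expected to be the tighter of the two new contacts at the saddle point, and the carbon-oxygen contact was expected to be noticeably longer. The forecaster thought that the s-cis arrangement would keep the aldehyde group conjugated with the alkene and would help to carry negative character growing at C3. A reasonably low barrier was expected from this, though the methyl group on C1 should add some cost to the making of the carbon-carbon bond. The forecaster assumed that the starting complex would be bound by some attraction between the two molecules. The forecaster also judged that additions of this kind should release much energy, and it reasoned that the saddle point should therefore come early, with both new bonds still long against their final lengths.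

Now the calculation. To fix the names, partner A is `C[C:5]#[N+:4][O-:7]`, which bears N4, C5 and O7, and partner B is `C/[CH:1]=[CH:3]/C=O`, which bears C1 and C3. At the saddle point the reacting atoms form a ring of five atoms, with the aldehyde carbonyl group s-cis to the reacting double bond, and the vibrational analysis has a single imaginary frequency of 403i cm-1. The geometry comes next, one bond at a time. The optimised saddle point has a C5-C1 distance of 2.12 Å at the transition state, to be set against a C5-C1 distance of 1.52 Å at the product end of the path. On the carbon-carbon contact, the blind forecast of 2.15 Å for C5-C1 at the transition state came out 0.03 Å too long, which counts as a hit. For the other new bond the same structure shows an O7-C3 distance of 2.39 Å, and the path ends with an O7-C3 distance of 1.44 Å at the product end of the path. The blind forecast of 2.45 Å for O7-C3 at the transition state came out 0.06 Å too long, which counts as a hit.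

How far have the bonds come by then? A word on definitions is needed here: the charges are IAO charges and the bond orders are of Wiberg's kind, in the IAO basis, at B3LYP-D3(BJ)/def2-SVP. By this count, C5-C1 stands at 35% of its change in bond order at the transition state, and O7-C3 stands at 20% of its change in bond order. Over the pair, the two forming bonds have made 27% of their change in bond order on average. The bonds that give up order are C5-N4, C1-C3 and N4-O7; the analysis finds a C5-N4 bond order of 2.09, a C1-C3 bond order of 1.53 and an N4-O7 bond order of 1.42. As to the place of the saddle point on the path, the blind forecast that the transition state would be early holds: the saddle point is early.

The energies remain, and their convention has to be stated once: unless something else is named, an energy here is an electronic energy at ωB97M-V/def2-TZVP on geometries from B3LYP-D3(BJ)/def2-SVP in the gas phase, and a barrier is counted from the complex of the two partners. The cost of reaching the saddle-point geometry can be split between the two molecules. Bending the three-atom unit takes 18.3 kcal/mol of electronic energy to distort partner A into its transition-state shape at B3LYP-D3(BJ)/def2-SVP in the gas phase. The enal takes 6.9 kcal/mol of electronic energy to distort partner B into its transition-state shape at B3LYP-D3(BJ)/def2-SVP in the gas phase. Against these stands an electronic interaction energy of -16.6 kcal/mol between the two distorted partners at the transition state at B3LYP-D3(BJ)/def2-SVP in the gas phase. Across the whole step the calculation gives a -40.1 kcal/mol reaction energy in electronic energy between the minima at the two ends of the path at ωB97M-V/def2-TZVP//B3LYP-D3(BJ)/def2-SVP in the gas phase. The height of the barrier depends on the functional and the basis set. One of the hybrid functionals yields a 14.1 kcal/mol barrier in electronic energy above the complex of the two partners at PBE0-D3(BJ)/def2-TZVP//B3LYP-D3(BJ)/def2-SVP in the gas phase. Another, in the same basis set, yields a 15.3 kcal/mol barrier in electronic energy above the complex of the two partners at B3LYP-D3(BJ)/def2-TZVP//B3LYP-D3(BJ)/def2-SVP in the gas phase. The reference method arrives at a 17.7 kcal/mol barrier in electronic energy above the complex of the two partners at ωB97M-V/def2-TZVP//B3LYP-D3(BJ)/def2-SVP in the gas phase. Regarding this height, the blind forecast of 11.5 kcal/mol for the barrier in electronic energy above the complex of the two partners at ωB97M-V/def2-TZVP//B3LYP-D3(BJ)/def2-SVP in the gas phase came out 6.2 kcal/mol too low.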